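Bonds to break, labels as drawn in `CC(=O)N(C)[C@]1(C)C[C@@H:9]2[CH:4]=[N:2][C@H:6]1[N:3]=[N:5]2>>CC(=O)N(C)[C@]1(C)C[CH:9]=[CH:4][N:2]=[CH:6]1.[N:5]#[N:3]`: C9-N5 and N3-C6. The step drawn here, read from left to right, is a retro-Diels-Alder loss of dinitrogen from the bicyclic adduct of an azine and an alkene.

The reactant `CC(=O)N(C)[C@]1(C)C[C@@H:9]2[CH:4]=[N:2][C@H:6]1[N:3]=[N:5]2` is a bicycle with C9 and C6 as its bridgeheads, joined by three bridges of two atoms each: N5-N3, drawn double; C4-N2, drawn double; and a methylene next to a quaternary carbon. C9 carries a hydrogen, N5, C4 and that methylene. C6 carries a hydrogen, N3, N2 and the quaternary carbon. The quaternary carbon holds a methyl group and an amide nitrogen, and that nitrogen bears a methyl and an acetyl group. With C9-N5 and N3-C6 gone, N5 and N3 leave as dinitrogen `N#N`, joined by a triple bond. What remains is the six-membered ring of `CC(=O)N(C)[C@@]1(C)[CH:6]=[N:2][CH:4]=[CH:9]C1`. In it C9-C4 rises to a double bond, C6-N2 rises to a double bond, and N2-C4 drops to a single bond. C9 and C4 are now alkene carbons, and C6 is an imine carbon.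

Barriers from the reactant at its lowest located minimum, in electronic energy, in the gas phase, on geometries optimised at B3LYP-D3(BJ)/def2-SVP. The barrier of this step: 8.7 kcal/mol at B3LYP/def2-SVP; 9.0 kcal/mol at B3LYP-D3(BJ)/def2-SVP; the move, +0.3 kcal/mol. The 376 steps of its class computed alike show +0.3 kcal/mol in the median for that change, eight of ten between +0.1 kcal/mol and +0.6 kcal/mol: this step lies inside that span. A small median move, +0.3 kcal/mol: the allowance is what to mind; the barrier at B3LYP-D3(BJ)/def2-SVP of a next step computed alike is estimated by its barrier at B3LYP/def2-SVP with the class's median added, give or take 0.3 kcal/mol: in the class itself that held for eight of ten or more of the steps. With nothing added this step's barriers at B3LYP/def2-SVP and at B3LYP-D3(BJ)/def2-SVP lie 0.3 kcal/mol apart; once the median is added the distance is 0.0 kcal/mol (the sum: 9.0 kcal/mol): within the allowance. The 376 steps counted include this step.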